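The path begins at its reactant end, where no bond has yet changed and the two molecules are those on the left of the reaction: `COC(=O)[C:1](Cl)=[CH2:10].FC(F)(F)[C:4](=[O:5])[O:3][OH:7]>>COC(=O)[C@@:1]1(Cl)[CH2:10][O:7]1.FC(F)(F)[C:4]([OH:5])=[O:3]`. The step drawn here, read from left to right, is an epoxidation of an alkene by a peracid (the Prilezhaev reaction).

The alkene is `[CH2:10]=[C:1](Cl)C(=O)OC`. Its double bond joins C1 and C10. C10 is a methylene end and carries two hydrogens and nothing else. C1 carries no hydrogen: it bears a chlorine atom and a methyl ester group, whose carbonyl carbon is bonded directly to C1. So every substituent of the alkene stands on one of its two carbons. The peracid is `[O:5]=[C:4]([O:3][OH:7])C(F)(F)F`. Its chain runs from the carbonyl carbon C4 through O3 to O7, and O7 carries the hydrogen H7. C4 is double-bonded to O5 and bears a trifluoromethyl group. O7, the outer oxygen of the peroxide link, is the atom that passes to the alkene, while O3 and O5 stay on C4.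

On the way to the products, O7 takes up two new bonds: C10-O7 forms and C1-O7 forms. O7-O3 breaks, which parts O7 from the peracid. O7-H7 breaks as well, and H7-O5 forms, so the hydrogen ends on the former carbonyl oxygen. Within the acid, O3-C4 rises to a double bond and C4-O5 drops to a single bond. In the alkene part, C10-C1 drops to a single bond. Three bonds form, two break, and three change their order. All eight of these changes belong to the same step. The ester group on C1 has no bond among them, and neither has the trifluoromethyl group on C4.

The epoxide `COC(=O)[C@@:1]1(Cl)[CH2:10][O:7]1` holds a three-membered ring. Its members are C1, C10 and O7; C1 keeps the chlorine atom and the ester group, and C10 keeps its two hydrogens. The other product is the carboxylic acid `[O:3]=[C:4]([OH:5])C(F)(F)F`, in which C4 still bears the trifluoromethyl group, O3 is the carbonyl oxygen and O5 carries the former H7.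

How far a bond has come means the share that it has made of its change in Wiberg bond order between the path's two ends; energies are electronic, at B3LYP-D3(BJ)/def2-SVP, in the gas phase, counted from the complex of the two partners. This step's barrier is 25.6 kcal/mol and its reaction energy -50.0 kcal/mol. At the saddle point C10-O7 measures 1.89 Å (bond order 0.41), C1-O7 measures 2.31 Å (bond order 0.19), H7-O5 measures 1.74 Å (bond order 0.11), O7-H7 measures 1.00 Å (bond order 0.74) and O7-O3 measures 1.81 Å (bond order 0.52). 25%: so far, on the mean, the several forming and breaking bonds have come at the saddle point; over 120 steps of the class, computed alike, the median is 28%, and the middle eight tenths run from 23% to 32%: this step lies inside that span. Of these steps the half with a reaction energy of -52.6 kcal/mol or under has its saddle points at a median of 27%, the other half at 29%: in this class the bonds have come less far at the saddle points of the more downhill steps; this step is of the less downhill half. Its class beside two others computed alike, in the order of their median reaction energies; each gives that median and the median of how far the bonds have come at the saddle points: this step's own class, 120 steps: -52.6 kcal/mol, 28%; 342 steps of the kind a [2+2] cycloaddition of a ketene with a carbonyl compound to a beta-lactone: -30.7 kcal/mol, 34%; 45 steps of the kind a loss of dihydrogen from a cyclohexa-1,4-diene to an arene: -3.4 kcal/mol, 47%. In this step's class the bonds have come within 5 points of the class's median in eight of ten or more of the steps: so much to allow for on a next step of the class; less far the more downhill that next step is.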